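How does a hydrogen on boron in this adduct reach the ring carbon, and how high is the barrier on the way?

Let us start with the drawing and read it slowly: `C1C[C:6](=[O+:9][BH3-:7])CCO1>>C1C[CH:6]([O:9][BH2:7])CCO1`. On the left, C6 is a member of a six-membered ring. Its two ring neighbours are methylene groups, each of these is joined to a further methylene group, and those two meet at the ring oxygen, which stands opposite C6. The third group on C6 is O9, joined to C6 by a double bond and carrying a formal positive charge. On O9 sits B7, with a formal negative charge, and B7 bears three hydrogens, of which H7 is the one that moves. On the right, C6 bears the former H7, and O9 links C6 to B7, which has two hydrogens left. Neither O9 nor B7 shows a formal charge there.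

The step drawn here, read from left to right, is a hydride shift from boron to carbon in the Lewis adduct of a borane and a carbonyl compound.

So the drawing tells us what must change: H7-C6 is a new bond, B7-H7 breaks, and C6-O9 drops to a single bond. The ring and its oxygen appear alike on both sides.

What the drawing leaves open needs numbers, so two conventions come in. What follows is electronic energy at B3LYP-D3(BJ)/def2-SVP in the gas phase wherever nothing else is named, with each barrier counted from the minimum at the reactant end of the path. By bond order is meant the Wiberg bond order in the IAO basis, by charge the IAO charge.

How high is the barrier for this step? The calculation finds a barrier of 19.2 kcal/mol in electronic energy above the minimum at the reactant end of the path at B3LYP-D3(BJ)/def2-SVP in the gas phase. Beside it stands a barrier of 17.3 kcal/mol in electronic energy above the minimum at the reactant end of the path at ωB97M-V/def2-TZVP//B3LYP-D3(BJ)/def2-SVP in the gas phase.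

Where on the path does the transition state lie? The transition state lies at 4% of the stretch of the path in which the bonds change. And how far have the bond changes come there? Judged by how far the bond changes have come at the transition state, 7% on average (under 40% early, over 60% late), the transition state is early; the per cent of the stretch says where it lies on the way, which is another measure. Along the path the bonds change in one stage.

Now take H7, the atom that the two drawn bond changes share. How do H7-C6 and B7-H7 stand partway along? 50% into the stretch of the path in which the bonds change, the electronic energy at B3LYP-D3(BJ)/def2-SVP in the gas phase stands at 0.8 kcal/mol above the minimum at the reactant end of the path; H7-C6 is 1.18 Å long (bond order 0.67), B7-H7 is 1.53 Å long (0.21). How do these two bonds stand further along the stretch, and where is the energy by then? 98% into that stretch the energy stands at -6.1 kcal/mol; H7-C6 is 1.12 Å long (bond order 0.87), B7-H7 is 2.01 Å long (0.04).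

At 98% of that stretch the path is not yet at its end: the energy there lies 22.2 kcal/mol above the minimum at the product end of the path. The step as a whole has a reaction energy in electronic energy between the minima at the two ends of the path at B3LYP-D3(BJ)/def2-SVP in the gas phase that comes to -28.3 kcal/mol.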